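Notes for later, groups first: an ortho-fluorophenyl ring sits on the nitrile carbon of one molecule, a cyclopropyl group sits on one alkyne carbon of the other, and the second alkyne carbon carries a hydrogen. The reaction as drawn, with labels: `Fc1ccccc1[C:2]#[N+:1][S-:8].C1CC1[C:3]#[CH:6]>>Fc1ccccc1-[c:2]1[n:1][s:8][c:3](C2CC2)[cH:6]1`. As drawn, from left to right, this step is a 1,3-dipolar cycloaddition of a nitrile sulfide to an alkyne.

The molecule on the left is `Fc1ccccc1[C:2]#[N+:1][S-:8]`. C2 is triple-bonded to N1, N1 carries the formal plus charge, and S8 at the end of the chain carries the formal minus charge. C2 also bears the aryl ring, with fluorine on the ring position next to the point of attachment. Its partner, `[CH:6]#[C:3]C1CC1`, is a terminal alkyne: C3 and C6 are joined by the triple bond, C3 bears the cyclopropyl group, and C6 bears the terminal hydrogen.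

The reacting ends of the chain are C2 and S8, and they meet C6 and C3 of the alkyne. Two bonds form. C2-C6 joins the aryl-bearing carbon to the hydrogen-bearing alkyne carbon, and S8-C3 joins sulfur to the cyclopropyl-bearing carbon. No bond breaks as drawn. C2-N1 and C6-C3, each a triple bond on the left, are bonds of the ring on the right, and N1 stays bonded to S8. What is new in the product `Fc1ccccc1-[c:2]1[cH:6][c:3](C2CC2)[s:8][n:1]1` is a five-membered isothiazole ring, with the aryl group on C2, the cyclopropyl group on C3, hydrogen on C6, and N1 and S8 uncharged as drawn.

B3LYP-D3(BJ)/def2-SVP, gas phase, for energies, geometries and harmonic frequencies alike; in this class two molecules meet at the saddle point, and both barriers count from the separated molecules. Zero-point energy is what a molecule's vibrations keep at absolute zero; a barrier takes in its change from starting point to saddle point. The barrier goes from 7.5 kcal/mol in electronic energy to 7.9 kcal/mol with zero-point energy: by +0.4 kcal/mol. 337 reactions of the class are counted: their median correction is +0.5 kcal/mol, and four of five run from +0.3 kcal/mol to +0.8 kcal/mol. Adding 0.5 kcal/mol to the electronic barrier of each of these reactions gave the one with zero-point energy to within 0.3 kcal/mol in at least four cases in five: the margin to keep. 7.5 kcal/mol plus 0.5 kcal/mol makes 8.0 kcal/mol; computed: 7.9 kcal/mol; the gap, 0.1 kcal/mol, lies inside the margin.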